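Take the ring opening `CCC(=O)[C:5]1=[CH:2][C:3](=O)[C:6]1(C)C>>CCC(=O)[C:5]([CH:2]=[C:3]=O)=[C:6](C)C` and start with the bonds to make and break. C3-C6 breaks. No new bond forms between atoms that were apart, and the rest of the work lies in the bonds already there: C3-C2 rises to a double bond, C5-C6 rises to a double bond, and C2-C5 drops to a single bond.

The reactant is a four-membered ring of C5, C2, C3 and C6, with a double bond between C5 and C2 and a ketone carbonyl on C3. C6 is bonded to C5 and C3 and carries two methyl groups. C5 carries the propanoyl side chain, and C2 carries a hydrogen.

Now count the neighbours, as I would on any structure I meant to make. C3 starts with three, namely C2, C6 and its oxygen, and ends with two, C2 and the oxygen. That carbon is now the middle of a ketene unit running from C2 through C3 to the oxygen. C6 starts with four carbon neighbours and ends with three, and it now holds its two methyl groups at one end of a double bond to C5. C2 and C5 keep their neighbours. The propanoyl carbonyl stays as drawn on both sides.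

Tally the double bonds as drawn: the reactant has three and the product has four, and the ring is gone. One ring bond has been traded for one double bond. Nothing enters and nothing leaves: one molecule goes in, and one open-chain isomer comes out, a ketene with a tetrasubstituted alkene next to it. What I want to know is how high the saddle point stands between these two structures.

Each number in a solvent rests on single points at the gas-phase geometries, in electronic energy at B3LYP-D3(BJ)/def2-SVP, and is set against the gas phase; the barrier is counted from the minimum at the reactant end of the path; up to 0.5 kcal/mol counts as about the same. The calculation gives a barrier of 27.9 kcal/mol in the gas phase. The conductor-like model raises the barrier by 1.2 kcal/mol in acetonitrile and raises it by 0.7 kcal/mol in toluene. SMD raises the barrier by 1.4 kcal/mol in acetonitrile and raises it by 0.8 kcal/mol in toluene. The conductor-like model and SMD lie within 0.5 kcal/mol of each other in the barrier, for each solvent. Charges are IAO charges. The labelled atoms are the ring carbons of the reactant as drawn, C2, C3, C5 and C6, and the bonds that change at them are C3-C6, which breaks, C3-C2 and C5-C6, which rise to double bonds, and C2-C5, which drops to a single bond. The labelled atoms bear about as much charge, whatever its sign, at the transition state as at the reactant end of the path. In every 100 steps computed alike whose labelled atoms bear about as much charge, signs aside, at the transition state, acetonitrile in the conductor-like model lowers the barrier in 51, raises it in 16 and leaves it about the same in 33: this step belongs to the 16 with the higher barrier; in SMD acetonitrile raises this step's barrier.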